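We start with one drawing on the board: `CC(C)/[CH:1]=[S+:9]/[O-:5].c1cc([CH:7]=[CH2:6])co1>>CC(C)[C@H:1]1[S:9][O:5][C@H:7](c2ccoc2)[CH2:6]1`. The forecaster reasoned at once that the sulfine carbon C1 would be the more nucleophilic end of the dipole, which is probably mistaken, since in a sulfine that end is normally the oxygen. The step drawn here, read from left to right, is a 1,3-dipolar cycloaddition of a sulfine (a thiocarbonyl oxide) to an alkene. Partner A is `CC(C)/[CH:1]=[S+:9]/[O-:5]`, which bears C1, O5 and S9, and partner B is `[CH2:6]=[CH:7]c1ccoc1`, which bears C6 and C7.

We should read the drawing slowly before going on. In partner A, C1 carries the isopropyl group and one hydrogen, and it is doubly bonded to S9. S9 bears the formal positive charge and O5 the formal negative one. In partner B, C7 carries the furan ring and C6 is the terminal methylene end. Two bonds form, C1-C6 and O5-C7. C1-S9 drops to a single bond, and C6-C7 drops to a single bond. C1, C6, C7, O5 and S9 then make up a five-membered ring, with the furan ring untouched on C7 and the isopropyl group still on C1.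

Now we can follow the forecaster's thinking from that first thought about C1. It expected C6 to be the more exposed of the two alkene carbons, since C6 carries no substituent. These two thoughts together should make C1-C6 develop first and stand clearly shorter at the transition state. Positive charge building at C7 would spread into the furan ring, so the forecaster reasoned that the oxygen end could lag. The forecaster expected a long O5-C7 distance at the transition state, with much of the ring closure coming afterwards. One bond would be partly developed and the other barely begun, so the forecaster concluded that the transition state would lie early on the path. It pictured an electrostatic approach of a polar dipole toward the alkene, and not a nearly formed ring. From that picture the forecaster inferred a value for the barrier above the complex of the two partners.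

Let us turn to the calculation, taking the geometry as the first question, then the energy, then the bonds and the charges. How close have the two partners come? The optimised transition state has a C1-C6 distance of 2.09 Å at the transition state. The forecast of 2.20 Å for C1-C6 was 0.11 Å too long, which counts as a hit. At the oxygen end of the forming ring, the same structure has an O5-C7 distance of 2.41 Å. The forecast of 2.55 Å for O5-C7 was 0.14 Å too long, which counts as a hit. For scale, the finished ring has a C1-C6 distance of 1.53 Å at the product end of the path and an O5-C7 distance of 1.42 Å.

What does the step cost? Before an energy goes on the board, we fix our terms: what follows is electronic energy at ωB97M-V/def2-TZVP on geometries from B3LYP-D3(BJ)/def2-SVP in the gas phase wherever nothing else is named, with each barrier counted from the complex of the two partners. The transition state computed for this step is the exo one. Taking the whole step from end to end, we have a -27.7 kcal/mol reaction energy in electronic energy between the minima at the two ends of the path at ωB97M-V/def2-TZVP//B3LYP-D3(BJ)/def2-SVP in the gas phase. For the climb itself, the calculation arrives at a barrier of 24.2 kcal/mol in electronic energy above the complex of the two partners at ωB97M-V/def2-TZVP//B3LYP-D3(BJ)/def2-SVP in the gas phase. The blind forecast of 17.5 kcal/mol for the barrier in electronic energy above the complex of the two partners at ωB97M-V/def2-TZVP//B3LYP-D3(BJ)/def2-SVP in the gas phase was 6.7 kcal/mol too low.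

We come back now to the electrons, and a new measure goes on the board: bond orders are Wiberg bond orders in the IAO basis and charges are IAO charges, at B3LYP-D3(BJ)/def2-SVP. The two new bonds carry a bond order of 0.46 for C1-C6 at the transition state and a bond order of 0.23 for O5-C7. Among the bonds of the partners themselves, we find a bond order of 1.26 for C1-S9, a bond order of 1.46 for C6-C7 and a bond order of 1.16 for S9-O5.

How is the charge shared out between the partners? Partner A has taken up 0.12 e of charge at the transition state, and partner B has given up 0.12 e of charge at the transition state. On the oxygen terminus we find O5 with a charge of -0.81 e at the reactant end of the path and O5 with a charge of -0.75 e at the transition state.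

That leaves the look of the transition state, so we take the bonds one at a time. C1-C6 has made 46% of its change in bond order, and O5-C7 has made 23% of its change in bond order. At the transition state, C1-C6 is further along than O5-C7. Along the path the bonds change in one stage. On average the two forming bonds stand at 35% of their change in bond order at the transition state. The blind forecast that the transition state would be early holds: the transition state is early.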